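One group is swapped between the two dienes: the ethyl group of `[CH2:8]=[CH:5][C:4](=[CH2:2])CC` gives way to the methoxy group of `C=CC(=C)OC`. Everything else stays, and the partner in both reactions is `[CH2:3]=[CH:6]C(N)=O`.

The group sits on C4, an inner carbon of the diene. C4 makes no new bond to another carbon in this step, but its own bonds change: C4-C2 drops to a single bond and C5-C4 rises to a double bond. Elsewhere, C8-C5 and the partner's C3-C6 drop to single bonds. The two new bonds are C8-C3 and C2-C6, and they close a ring of six carbons in the product. C2 is bonded directly to C4, while C8 is two bonds away from it through C5. Seen from the group, then, C2 is the neighbouring end of the diene and C8 the distant end.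

What does the swap do to the height of the barrier? Does the new bond at C2 look any different at the transition state from the one at C8? What becomes of the charge on C2, the atom beside the group?

Start with the barrier. Unless something else is named, an energy here is an electronic energy at ωB97M-V/def2-TZVP on geometries from B3LYP-D3(BJ)/def2-SVP in the gas phase, and a barrier is counted from the separated molecules. In the calculation, from the ethyl member to the methoxy member the barrier in electronic energy above the separated molecules at ωB97M-V/def2-TZVP//B3LYP-D3(BJ)/def2-SVP in the gas phase goes up by 2.3 kcal/mol, from 17.1 kcal/mol to 19.4 kcal/mol. A second pair of barriers sits beside these: the barrier in electronic energy above the separated molecules at B3LYP-D3(BJ)/def2-SVP in the gas phase for the methoxy member, 11.7 kcal/mol, is higher than that for the ethyl member, 10.0 kcal/mol.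

Next come the two transition states. The charges are IAO charges and the bond orders are of Wiberg's kind, in the IAO basis, at B3LYP-D3(BJ)/def2-SVP. As computed, the transition state is early in both members. The bond at the group's neighbour comes up for inspection now, C2-C6, then C8-C3 at the distant end, then the atoms these bonds join. On those counts, the two members are about the same in the share of its change in bond order that C8-C3 has made, the share of its change in bond order that C2-C6 has made, the charge on C8, the charge on C3 and the charge on C6, all at the transition state.

Where the step ends is the next thing to read: the ring products are `CC[C:4]1=[CH:5][CH2:8][CH2:3][C@H:6](C(N)=O)[CH2:2]1` and `CO[C:4]1=[CH:5][CH2:8][CH2:3][C@H:6](C(N)=O)[CH2:2]1`, each with its group still on C4, now on the new double bond C5-C4. For these two pairs of starting materials and products, the reaction energy in electronic energy between the separate, relaxed molecules of the two sides at ωB97M-V/def2-TZVP//B3LYP-D3(BJ)/def2-SVP in the gas phase for the ethyl member, -47.6 kcal/mol, and that for the methoxy member, -47.0 kcal/mol, are about the same.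

At C2, the carbon joined to C4, the optimised structures set the members apart: the charge on C2 at the transition state of the ethyl member, -0.26 e, is more positive than that at the transition state of the methoxy member, -0.31 e.

And the charge on C2 beside the barrier?

In this pair the lower barrier in electronic energy above the separated molecules at ωB97M-V/def2-TZVP//B3LYP-D3(BJ)/def2-SVP in the gas phase goes with the less negative charge on C2 at the transition state.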